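Student: How high is the barrier when the hydroperoxy group in `C/[CH:7]=[CH:3]\[C@@:6](C)(N)[O:5]O` shifts to the other end of the allyl unit, and what does the saddle point look like?

Tutor: Let us take it first as a forecaster did who saw only the structures. The forecaster thought at once of an oxygen substituent that has to reach over three carbons. It reasoned that such a shift would not be a smooth, well-aligned ring process. The forecaster pictured the transition state as something like a tight ion pair, with negative charge expected on O5 and positive charge expected on the three-carbon unit.

The forecaster argued that the substituents should make this polarization affordable. It reasoned that the nitrogen lone pair on the amino group would spread into the developing cation at C6, and that the methyl group on C7 would help at the other terminus. The forecaster judged that charge separation without a surrounding medium would cost energy, so it expected a barrier that an unassisted shift of this kind would exceed.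

On the geometry, the forecaster reasoned that the same oxygen sits between two carbons of like substitution, a mistaken premise, since C6 bears an amino group where C7 has a hydrogen. It thought that reactant and product should be close in stability. The forecaster concluded that both carbon-oxygen distances should be stretched by the same amount, and that the transition state should be central.

Now the structures themselves, with labels: `C/[CH:7]=[CH:3]\[C@@:6](C)(N)[O:5]O>>C[C@@H:7]([O:5]O)/[CH:3]=[C:6](\C)N`. In the reactant O5 is bonded to C6, the carbon that also bears the amino group and a methyl group. In the product `C/[C:6](N)=[CH:3]\[C@@H:7](C)[O:5]O` O5 is bonded to C7. C6-O5 breaks and C7-O5 forms. C3-C7 drops to a single bond, and C6-C3 rises to a double bond. The reacting atoms C7, C3, C6 and O5 form a ring of four.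

The saddle point and the energies are the RGD1 data set's: electronic energies at B3LYP-D3/TZVP in the gas phase, each side as the set optimised it. The set assigned the saddle point to this reaction with a trained classifier and reports no path followed from it at a DFT level. Bond orders (Wiberg, IAO basis) and IAO charges are ours, at B3LYP-D3(BJ)/def2-SVP on the set's geometries.

At the saddle point the calculation gives lengths of 2.23 Å for C7-O5 and 2.39 Å for C6-O5 at the transition state. The matching bond orders are a C7-O5 bond order of 0.30 and a C6-O5 bond order of 0.23. On how far each has come: C7-O5 has made 32% of its change in bond order, and C6-O5 has made 76% of its change in bond order. For the carbon skeleton the calculation gives a C3-C7 bond order of 1.52 and a C6-C3 bond order of 1.31. The charges come out as a charge of -0.45 e on O5 and a charge of 0.24 e on C6.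

Then the energies. The calculation gives a 40.8 kcal/mol barrier above the reactant. Between the two sides it gives a reaction energy of -3.1 kcal/mol. At this level it puts the product further below the reactant than the forecast of close stability suggested. For the way back it gives a reverse barrier of 43.8 kcal/mol above the product.

Now item by item. On the forming bond: the blind forecast of 2.15 Å for C7-O5 at the transition state came out 0.08 Å too short, which counts as a hit. On the breaking bond: the forecast of 2.15 Å for C6-O5 came out 0.24 Å too short. On the position of the saddle point: the blind forecast that the transition state would be central holds: this is a central transition state. On the height: the blind forecast of 30.0 kcal/mol for the barrier came out 10.8 kcal/mol too low.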